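`Cc1ccc(-[c:6]2[n:1][n:3][n:5](C)[n:2]2)cc1`

Start with what the ring carries. You are looking at a five-membered ring of four nitrogens and one carbon. C6 bears a para-methylphenyl group, N5 bears a methyl group, and N1 and N3, the two nitrogens between them, bear no group at all. Write the step out: `Cc1ccc(-[c:6]2[n:1][n:3][n:5](C)[n:2]2)cc1>>Cc1ccc([C:6]#[N+:2][N-:5]C)cc1.[N:1]#[N:3]`. Which bonds have to go? C6-N1 and N5-N3 break, and N1 and N3 leave as dinitrogen. As drawn, from left to right, this step is a loss of dinitrogen from a 2,5-disubstituted tetrazole to a nitrile imine.

What would you expect from the structures alone? The forecaster reasoned that a stable ring would give way to a reactive dipole and a small molecule. The forecaster argued that the strong triple bond of dinitrogen would pay back only part of the price. The forecaster judged that the groups on C6 and N5 would help only modestly. The step should therefore be uphill in electronic energy, and the barrier should sit above the products.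

So how high is the climb? Before we go on, one convention: energies are given in electronic energy at ωB97M-V/def2-TZVP//B3LYP-D3(BJ)/def2-SVP in the gas phase, unless something else is named, and a barrier is counted from the minimum at the reactant end of the path. The calculation shows a barrier in electronic energy above the minimum at the reactant end of the path at ωB97M-V/def2-TZVP//B3LYP-D3(BJ)/def2-SVP in the gas phase that comes to 51.6 kcal/mol. As for the height, the blind forecast of 46.0 kcal/mol for the barrier in electronic energy above the minimum at the reactant end of the path at ωB97M-V/def2-TZVP//B3LYP-D3(BJ)/def2-SVP in the gas phase was 5.6 kcal/mol too low.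

Is that the only number you could quote for this saddle point? Add the zero-point energy and you have a barrier in electronic energy with zero-point energy above the minimum at the reactant end of the path at ωB97M-V/def2-TZVP//B3LYP-D3(BJ)/def2-SVP in the gas phase that comes to 47.7 kcal/mol. Next comes enthalpy, with a barrier in enthalpy above the minimum at the reactant end of the path at ωB97M-V/def2-TZVP//B3LYP-D3(BJ)/def2-SVP in the gas phase that comes to 48.5 kcal/mol. The step to free energy brings a barrier in free energy (harmonic, 1 atm) above the minimum at the reactant end of the path at ωB97M-V/def2-TZVP//B3LYP-D3(BJ)/def2-SVP in the gas phase that comes to 46.1 kcal/mol. Change the treatment of the low modes and you have a barrier in free energy (low modes after Grimme, 1 atm) above the minimum at the reactant end of the path at ωB97M-V/def2-TZVP//B3LYP-D3(BJ)/def2-SVP in the gas phase that comes to 46.7 kcal/mol. The standard state of a free energy for dissolved species is the reference concentration at which each species is counted, in place of a reference pressure. On that footing you find a barrier in free energy (harmonic, 1 M) above the minimum at the reactant end of the path at ωB97M-V/def2-TZVP//B3LYP-D3(BJ)/def2-SVP in the gas phase that comes to 46.1 kcal/mol. The low-mode treatment on the same footing yields a barrier in free energy (low modes after Grimme, 1 M) above the minimum at the reactant end of the path at ωB97M-V/def2-TZVP//B3LYP-D3(BJ)/def2-SVP in the gas phase that comes to 46.7 kcal/mol.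

Now keep the geometries and change the level. The barrier in electronic energy above the minimum at the reactant end of the path in the gas phase, always with the saddle point and the minima on both sides as optimised at B3LYP-D3(BJ)/def2-SVP, comes to 44.0 kcal/mol at B3LYP-D3(BJ)/def2-SVP, 51.3 kcal/mol at ωB97X-D/6-311+G(d,p), 55.4 kcal/mol at ωB97X-D/def2-SVP, 51.8 kcal/mol at ωB97X-D/def2-TZVP and 51.6 kcal/mol at ωB97M-V/def2-TZVP. How far does each new level move from the geometry's own? In electronic energy in the gas phase, the change from B3LYP-D3(BJ)/def2-SVP to ωB97X-D/6-311+G(d,p)//B3LYP-D3(BJ)/def2-SVP raises the barrier, counted from the minimum at the reactant end of the path, by 7.3 kcal/mol. Next, in electronic energy in the gas phase, the change from B3LYP-D3(BJ)/def2-SVP to ωB97X-D/def2-SVP//B3LYP-D3(BJ)/def2-SVP raises the barrier, counted from the minimum at the reactant end of the path, by 11.4 kcal/mol. Then, in electronic energy in the gas phase, the change from B3LYP-D3(BJ)/def2-SVP to ωB97X-D/def2-TZVP//B3LYP-D3(BJ)/def2-SVP raises the barrier, counted from the minimum at the reactant end of the path, by 7.8 kcal/mol.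

And where does the step lead? The step has a reaction energy in electronic energy between the minima at the two ends of the path at B3LYP-D3(BJ)/def2-SVP in the gas phase that comes to 25.1 kcal/mol. The same minima show a reaction energy in electronic energy between the minima at the two ends of the path at ωB97M-V/def2-TZVP//B3LYP-D3(BJ)/def2-SVP in the gas phase that comes to 26.7 kcal/mol. The blind forecast of 31.0 kcal/mol for the reaction energy in electronic energy between the minima at the two ends of the path at ωB97M-V/def2-TZVP//B3LYP-D3(BJ)/def2-SVP in the gas phase was 4.3 kcal/mol too high.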